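I begin with what the two channels share. Both leave the same reactant, `O[C@H:7]([C:2]#[N:6])[C:8]#[CH:1]`. I read it atom by atom. C7 carries a hydroxyl group, the cyano carbon C2 and the alkyne carbon C8. C2 is triple-bonded to N6. C8 is triple-bonded to C1, and C1 carries a hydrogen. C7-C2 breaks in both channels. In both products N6 has the positive formal charge, C2 has the negative one, and C2 is bonded to N6 alone. Each product is one molecule with all the atoms of the reactant.

Now the fork. Channel 1 is drawn as `C#C[C@H:7](O)[C:2]#[N:6]>>C#C[C@H:7](O)[N+:6]#[C-:2]`. C7-N6 forms. C7-C2 breaks. The alkyne is drawn unchanged, and the hydroxyl group stays on C7. The product is `[C-]#[N+][C@@H](O)C#C`.

Channel 2 is drawn as `O[C@H:7]([C:2]#[N:6])[C:8]#[CH:1]>>O[CH:7]=[C:8]=[CH:1][N+:6]#[C-:2]`. Here C1-N6 forms, on the terminal carbon. C7-C2 breaks. C7-C8 rises to a double bond. C8-C1 drops to a double bond. The product is `[C-:2]#[N+:6][CH:1]=[C:8]=[CH:7]O`, with C7, C8 and C1 in a row joined by double bonds.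

I fix my scale: bond orders are Wiberg bond orders in the IAO basis, at B3LYP-D3(BJ)/def2-SVP on the data set's geometries.

Three questions, then. How long are the changing bonds at each saddle point? How far have they come? How high is each barrier?

I take channel 1. Its saddle point shows lengths of 1.94 Å for C7-N6 and 1.88 Å for C7-C2 at the transition state of channel 1. In bond order, the two forming and breaking bonds have made 45% of their change in bond order on average.

Now channel 2. At its saddle point the reacting atoms form a ring of five atoms. The optimised structure has lengths of 2.40 Å for C1-N6 and 2.59 Å for C7-C2 at the transition state of channel 2. In bond order, the two forming and breaking bonds have made 47% of their change in bond order on average.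

I turn to the barriers and state my terms: barriers are counted from the reactant as the data set optimised it; unless something else is named they are given in electronic energy, in the gas phase, at ωB97X-D3/def2-TZVP.

The energies at ωB97X-D3/def2-TZVP are those of the data set of Grambow, Pattanaik and Green; the set checked for each saddle point that the motion of the imaginary mode fits the bonds that change and reports no path followed down from any of them; bond orders, charges and any energy named at B3LYP-D3(BJ)/def2-SVP are ours, on the data set's geometries.

I set the two channels side by side: going from channel 1 to channel 2 raises the barrier in electronic energy at ωB97X-D3/def2-TZVP in the gas phase (above the reactant as the data set optimised it) by 24.9 kcal/mol, from 54.8 kcal/mol to 79.7 kcal/mol.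

No winner is named among these channels: the data set holds further channels from this reactant that are not told here.

What about the two products? The reaction energy in electronic energy at ωB97X-D3/def2-TZVP in the gas phase (between the two sides as the data set optimised them) on channel 2, 10.0 kcal/mol, is lower than that on channel 1, 17.0 kcal/mol.

Now the saddle points themselves, one question at a time. Where does each stand between its two sides? The transition state is central in both channels. How much of the change in bond order has been made at each? The mean share of their change in bond order that the two forming and breaking bonds have made at the transition state of channel 1, 45%, and that at the transition state of channel 2, 47%, are about the same. How evenly do the two bonds share that change? The synchronicity at the transition state of channel 1, 0.76, is larger than that at the transition state of channel 2, 0.25. Within channel 2, which of the two bonds has come further? At the transition state of channel 2, C1-N6 is less advanced than C7-C2. I look at the one bond that breaks in both channels. C7-C2 at the transition state of channel 1, 1.88 Å, is shorter than that bond at the transition state of channel 2, 2.59 Å.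

Does the barrier go along with the C7-C2 distance here?

In this pair the lower barrier in electronic energy at ωB97X-D3/def2-TZVP in the gas phase goes with the shorter C7-C2 distance at the transition state.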